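In `O=C/[CH:9]=[CH:2]/c1ccco1` the double bond joins C9 and C2. A formyl group sits on C9. A furan ring sits on C2, bonded through the ring carbon next to the ring oxygen. Each of these two alkene carbons also carries one hydrogen.

Which atoms of the other partner take part? In peroxyacetic acid, `C[C:10](=[O:1])[O:7][OH:4]`, a chain runs from C10 through O7 to O4, and O4 carries H4. C10 also bears a methyl group and the carbonyl oxygen O1. The peroxide link O4-O7 therefore stands one atom away from a carbonyl group.

What does the reaction do with these atoms? As drawn, it is `O=C/[CH:9]=[CH:2]/c1ccco1.C[C:10](=[O:1])[O:7][OH:4]>>O=C[C@H:9]1[C@H:2](c2ccco2)[O:4]1.C[C:10]([OH:1])=[O:7]`.

Where does O4 go? C9-O4 forms and C2-O4 forms. C9-C2 drops to a single bond. The product `O=C[C@@H]1O[C@H]1c1ccco1` has a three-membered ring made of two carbons and one oxygen. The formyl group and the furan ring stay on their carbons, and the carbon-oxygen double bond of the formyl group stands unchanged on both sides of the arrow.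

What becomes of the rest of the peracid? O4-O7 breaks and O4-H4 breaks. H4-O1 forms. C10-O1 drops to a single bond, and O7-C10 rises to a double bond. The two oxygens on C10 thus trade places as carbonyl and singly bonded oxygen, and the second product is acetic acid, `CC(=O)O`.

How many steps does this take? All of these changes belong to one step with one saddle point, and in the transition state the formyl group is s-trans to the reacting C9-C2 double bond.

How high is the barrier of this step?

No structure was relaxed in a solvent: each number there rests on single points at the gas-phase geometries and is set against the gas phase; energies are electronic, at B3LYP-D3(BJ)/def2-SVP, the barrier counted from the complex of the two partners; 0.5 kcal/mol or less counts as about the same. The calculation finds a barrier of 22.6 kcal/mol in the gas phase. The atom transferred in this step is O4, which leaves O7 and ends bonded to C9 and C2.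

In the conductor-like model acetonitrile lowers the barrier by 3.0 kcal/mol and toluene lowers it by 1.5 kcal/mol. H4 stands on an oxygen on both sides of the reaction, on O4 at the left and on O1 at the right.

In SMD acetonitrile lowers the barrier by 2.1 kcal/mol and toluene lowers it by 1.0 kcal/mol. C10 keeps its methyl group throughout.

Between the conductor-like model and SMD the barrier differs most for acetonitrile: by 0.9 kcal/mol, SMD's being the higher. The furan ring keeps all five ring atoms on both sides of the arrow.

The charges are IAO charges. The named atoms as drawn are C9 and C2 of the alkene and O4, H4, O7, C10 and O1 of the peracid: C9-O4, C2-O4 and H4-O1 form, O4-H4 and O4-O7 break, C9-C2 drops to a single bond, C10-O1 drops to a single bond, and O7-C10 rises to a double bond.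

The named atoms bear 0.14 e more charge, whatever its sign, at the transition state than at the reactant end of the path. In every 100 steps computed alike whose named atoms bear over 0.10 e more charge, signs aside, at the transition state, acetonitrile in the conductor-like model lowers the barrier in 62, raises it in 17 and leaves it about the same in 21: this step belongs to the 62 with the lower barrier; in SMD acetonitrile lowers this step's barrier.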